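`O=[C:4]1C[N:9]=[CH:7][O:2]1`

Bonds to make and break here, C4-N9 and C4-O2, in the step `O=[C:4]1C[N:9]=[CH:7][O:2]1>>O=[C:4]1C[N:9]1[CH:7]=[O:2]`. The bonds that change in this step: a carbon-nitrogen bond forms, a carbon-oxygen bond breaks, a carbon-oxygen single bond becomes a double bond and a carbon-nitrogen double bond becomes a single bond; the members of its class, steps that start from one molecule, drawn from two public data sets and recomputed here, share this pattern. Membership goes by the changing bonds and by which of them share an atom, not by what else the molecule bears; the largest member has 9 non-hydrogen atoms.

Both structures are neutral and hold the same atoms: one molecule turns into an isomer. The reactant is a five-membered ring, running C4, a methylene carbon, N9, C7, O2 and back to C4. C4 is the carbonyl carbon of a cyclic ester, with O2 as its ring oxygen. N9 is double-bonded to C7, and C7 carries one hydrogen. C4-N9 forms between two atoms that are both bonded to the methylene carbon. C4-O2 breaks, C7-O2 rises to a double bond and N9-C7 drops to a single bond. At the saddle point C4, N9, C7 and O2 form a ring of four atoms. The product has a new three-membered ring of C4, N9 and the methylene carbon. C4 now bears N9 in place of O2, N9 has three single bonds, to C4, C7 and the methylene carbon, and C7 with its hydrogen and O2 makes up a formyl group on N9.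

B3LYP-D3(BJ)/def2-SVP, gas phase, for energies, geometries and harmonic frequencies alike; in this class one molecule passes through the saddle point, and both barriers count from the minimum at the reactant end of the path. A barrier with zero-point energy is the electronic barrier plus the change in the energy that vibrations retain at absolute zero. With zero-point energy the barrier of this step reads 51.4 kcal/mol, in electronic energy 54.3 kcal/mol: they differ by the correction, -2.9 kcal/mol. -2.1 kcal/mol is the median correction over 46 of the class's steps, and -3.1 kcal/mol to -1.1 kcal/mol holds four in five of them; the step told here lies inside that range. With 2.1 kcal/mol taken off, the electronic barrier met the barrier with zero-point energy within 1.0 kcal/mol in at least four of five counted steps; the same serves for a further step of the class. On this step the rule predicts 52.2 kcal/mol, the calculation finds 51.4 kcal/mol, 0.8 kcal/mol away, inside the margin.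

How often such an estimate holds was counted on some computed cases of the class; for further cases it may hold less often.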